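We start at the reactant end of the path, with the two partners as drawn: `[N-:2]=[N+:7]=[O:4].C1CC[C:8](C2CC2)=[CH:9]C1>>C1CC[C@:8]2(C3CC3)[O:4][N:7]=[N:2][C@@H:9]2C1`. The step drawn here, read from left to right, is a 1,3-dipolar cycloaddition of nitrous oxide to an alkene.

Let us read the drawing slowly and put it on the board atom by atom. In the left partner, N2, N7 and O4 form a chain with N7 in the middle; N7 carries a formal positive charge and N2 a formal negative one. The other partner is a six-membered carbon ring with one double bond, C8-C9. C8 carries a cyclopropyl group, and C9 carries one hydrogen. On the right of the arrow, O4 is bonded to C8 and N2 is bonded to C9, so a new five-membered ring closes through C8, O4, N7, N2 and C9. This new ring shares C8-C9 with the six-membered ring. Two bonds form, O4-C8 and N2-C9. In the drawing, C8-C9 drops to a single bond, and O4-N7 drops to a single bond as well. The cyclopropyl group stays on C8, untouched by the drawn changes, and the product as drawn carries no formal charge.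

We need two conventions now. For the numbers that come, what follows is electronic energy at B3LYP-D3(BJ)/def2-SVP in the gas phase, with each barrier counted from the complex of the two partners, wherever nothing else is named. Also, by bond order is meant the Wiberg bond order in the IAO basis, by charge the IAO charge.

Now we walk the path, and we keep our eyes on two pairs of atoms: O4 and C8, and N2 and C9. At 2% of the stretch of the path in which the bonds change, the electronic energy at B3LYP-D3(BJ)/def2-SVP in the gas phase is 15.5 kcal/mol above the complex of the two partners, with O4-C8 at 2.48 Å (bond order 0.04), N2-C9 at 2.43 Å (0.06).

How high is the climb to the transition state? The calculation gives a 27.9 kcal/mol barrier at B3LYP-D3(BJ)/def2-SVP in the gas phase, in electronic energy, above the complex of the two partners. Right beside it stands a 32.1 kcal/mol barrier at ωB97M-V/def2-TZVP//B3LYP-D3(BJ)/def2-SVP in the gas phase, in electronic energy, above the complex of the two partners.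

Where does the transition state lie? The transition state is reached at 43% of the stretch of the path in which the bonds change.

And how do we class that position? Early or late is judged here by the bond orders: on average the two forming bonds have come 40% of their way at the transition state (early under 40%, late over 60%), which makes it central; the place on the way, in per cent of the stretch, is a second measure.

As for the overall form of the path, the path has a single stage.

We come back to our two pairs, O4 with C8 and N2 with C9, at the close of the stretch. At 100% of the stretch of the path in which the bonds change, the electronic energy at B3LYP-D3(BJ)/def2-SVP in the gas phase is 3.0 kcal/mol above the complex of the two partners, with O4-C8 at 1.57 Å (bond order 0.81), N2-C9 at 1.51 Å (0.95).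

The point at 100% of that stretch is not the path's end: its energy stands 4.9 kcal/mol above the minimum at the product end of the path. The step as a whole has a -1.9 kcal/mol reaction energy at B3LYP-D3(BJ)/def2-SVP in the gas phase, in electronic energy, between the minima at the two ends of the path. This step's reaction energy is better taken from ωB97M-V/def2-TZVP, which on the same geometries gives -8.9 kcal/mol.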